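`C=CC[N+:5](=[CH2:7])[O-:6].O=C[CH:1]=[CH2:3]`

Let us start with the ring, and draw the five atoms in which everything happens: C7, N5 and O6 from one partner, C1 and C3 from the other. The first partner is `C=CC[N+:5](=[CH2:7])[O-:6]`, where N5 carries the formal positive charge, O6 the formal negative one, and C7 is a methylene end doubly bonded to N5. An allyl group hangs on N5 and takes no part. The second partner is `O=C[CH:1]=[CH2:3]`, with the aldehyde group on C1 and the free methylene end at C3. The product we write as `C=CC[N:5]1[CH2:7][C@@H:1](C=O)[CH2:3][O:6]1`.

Now we read the bond changes off the drawings. C7-C1 forms and O6-C3 forms, and with these two new bonds a five-membered ring closes. C7-N5 drops to a single bond, and C1-C3 drops to a single bond. The formal charges on N5 and O6 are gone in the product. The carbon that bears the aldehyde group ends up next to C7, and the oxygen ends up on the methylene carbon C3. In the calculation the reacting atoms form a ring of five at the saddle point, in the endo arrangement, with the aldehyde carbonyl group s-cis to the reacting C1-C3 double bond.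

What do we want to know? Where along the path does the transition state lie? How far has each of the two new bonds come there? Does the path run through in one go? And how high is the climb?

Before any number goes on the board we fix our conventions: charges are IAO charges and bond orders are Wiberg bond orders in the IAO basis; and unless something else is named, an energy here is an electronic energy at B3LYP-D3(BJ)/def2-SVP in the gas phase, and a barrier is counted from the complex of the two partners.

We walk from the reactant end and stop close to the top, looking at the two gaps that have to close, from C7 to C1 and from O6 to C3. 50% into the stretch of the path in which the bonds change, the electronic energy at B3LYP-D3(BJ)/def2-SVP in the gas phase stands at 8.2 kcal/mol above the complex of the two partners; C7-C1 is 2.30 Å long (bond order 0.32), O6-C3 is 1.84 Å long (0.54).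

Where exactly is the saddle point? The computed path says that the transition state lies at 49% of the stretch of the path in which the bonds change, and judged by how far the bond changes have come, the transition state is central.

Which of the two new bonds has come further there? At that geometry O6-C3 is further along than C7-C1 at the transition state. We can also ask of each bond where its own midpoint lies: O6-C3 reaches half of its change at 48% of the stretch of the path in which the bonds change, and C7-C1 reaches half of its change at 65% of that stretch.

Is there any resting place between the two closures? In the calculation the path has a single stage.

Then we move on toward the product end and look at the same two distances again, now with the ring all but drawn. 96% into the stretch of the path in which the bonds change, the electronic energy at B3LYP-D3(BJ)/def2-SVP in the gas phase stands at 13.3 kcal/mol below the complex of the two partners; C7-C1 is 1.73 Å long (bond order 0.84), O6-C3 is 1.47 Å long (0.92).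

That leaves the height of the climb. For the path itself we have a barrier of 8.3 kcal/mol in electronic energy above the complex of the two partners at B3LYP-D3(BJ)/def2-SVP in the gas phase. Single points on the same geometries give a barrier of 9.5 kcal/mol in electronic energy above the complex of the two partners at ωB97M-V/def2-TZVP//B3LYP-D3(BJ)/def2-SVP in the gas phase.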